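Start with what sits around the reacting atoms in `c12n[n:8]nc(c2cc(c(OCC)c1)OC)Nc1ccc(Br)c(c1)F.[CH3:4][Cl:5]>>COc1c(cc2n[n+:8]([CH3:4])nc(c2c1)Nc1ccc(c(c1)F)Br)OCC.[Cl-:5]`. N8 is the middle atom of three ring nitrogens in a row, with a ring nitrogen on each side, and neither neighbour carries a group. One atom further round stands a ring carbon with the aryl amino group, whose ring bears bromine and fluorine. The fused benzene ring carries an ethoxy and a methoxy group. C4 is a methyl carbon that bears Cl5. The bond N8-C4 forms and the bond C4-Cl5 breaks. On the right, N8 carries a positive charge and chloride stands alone as the anion.

The step is a displacement of halide from an alkyl halide by a pyridine-type ring nitrogen.

From these structures the forecaster reasoned that two neutral molecules must turn into a cation and an anion. It expected only the attraction between the leaving chloride and the new cation to ease that separation, and it expected the separation to push the barrier up. The forecaster thought N8 should be a poorer nucleophile than a pyridine nitrogen, because the lone pairs on both neighbours would repel its own, but that reason is mistaken: such repulsion tends to raise nucleophilicity, and it is the neighbours' inductive pull that lowers it. The two alkoxy groups and the anilino nitrogen were thought to push electron density into the ring, and the forecaster judged that the aryl framework could spread the positive charge. Bringing two separate molecules together should cost further free energy. The forecaster reasoned that the step should be strongly uphill before the ion pair forms, so the transition state should be late. It expected C4-Cl5 to be greatly stretched there. N8-C4 should be fairly short, though clearly longer than in the product. The forecaster argued that the weak nucleophile should push both values slightly towards the product side.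

Now the calculated geometry. The chloromethane has C4-Cl5 measuring 1.79 Å in the path's first minimum. Against that, the optimised structure has lengths of 1.82 Å for N8-C4 and 2.41 Å for C4-Cl5 at the saddle. The new bond in the product comes to an N8-C4 distance of 1.47 Å at the product end of the path. On the forming bond, the blind guess of 1.90 Å for N8-C4 in the transition state ended up 0.08 Å too long. The forecast of 2.42 Å for C4-Cl5 turned out 0.01 Å too long. The three reacting atoms stand in an angle N8-C4-Cl5 of 180° at the saddle point.

GFN2-xTB gave charges and Wiberg bond orders. Next to those lengths stand N8-C4 with a bond order of 0.56 at the saddle point and C4-Cl5 with a bond order of 0.33. Which partner gives electrons? The substrate has given up charge at the transition state, and the chloromethane has taken up charge at the transition state.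

How high is the climb?

A neural network potential named OrbMol v2 yielded both geometries and energies.

The measure is gas-phase free energy (1 atm, 298 K, Grimme's treatment of low modes), from the separated molecules, except where stated. For this step the computation returns a 41.2 kcal/mol barrier. The blind forecast of 43.0 kcal/mol for the barrier ended up 1.8 kcal/mol too high. The path started from a single starting conformer. The potential imitates ωB97M-V in def2-TZVPD.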